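`Fc1cc(F)cc([C@@H:1]2[CH:4]=[CH:7][CH2:10][CH:3]=[CH:2]2)c1`

A phenyl ring carrying two fluorines sits on C1 of the six-membered ring in `Fc1cc(F)cc([C@@H:1]2[CH:4]=[CH:7][CH2:10][CH:3]=[CH:2]2)c1>>Fc1cc(F)cc(-[c:1]2[cH:4][cH:7][cH:10][cH:3][cH:2]2)c1.[H][H]`. C1 also bears H1, and C10, at the opposite end of that ring, is a methylene carbon bearing H10 and one further hydrogen. The step drawn here, read from left to right, is a loss of dihydrogen from a cyclohexa-1,4-diene to an arene. Each fluorine stands meta to the carbon that links the phenyl ring to C1, and neither fluorine is on a reacting atom. Two short bridges of two carbons each run between C1 and C10. One is C4 and C7, joined by a double bond; the other is C2 and C3, also joined by a double bond. Each of these four carbons bears one hydrogen. C4 and C2 are the neighbours of C1, and C7 and C3 are the neighbours of C10. Two bonds to hydrogen break: H1-C1 and C10-H10. H1 and H10 are joined in one new bond, H1-H10, and leave as dihydrogen. Inside the ring, C1-C4, C1-C2, C7-C10 and C10-C3, all drawn single on the left, each gain double-bond character, and C4-C7 and C3-C2, drawn double on the left, each give up part of theirs. The bond from C1 to the fluorinated ring stays in place. New on the right is a second benzene ring: the product is a difluorobiphenyl, in which C1 bears only the fluorinated ring as substituent and C10 bears one hydrogen.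

Barriers from the reactant at its lowest located minimum, in electronic energy, in the gas phase, on geometries optimised at B3LYP-D3(BJ)/def2-SVP. From B3LYP/def2-SVP to B3LYP-D3(BJ)/def2-SVP this step's barrier goes from 47.3 kcal/mol to 45.4 kcal/mol: by -1.9 kcal/mol. That move has a median of -2.3 kcal/mol in its class (73 steps computed alike) and runs from -2.5 kcal/mol to -1.8 kcal/mol in eight of ten: this step lies inside that span. In eight of ten or more of these steps the class's median, added to the barrier at B3LYP/def2-SVP, gave the barrier at B3LYP-D3(BJ)/def2-SVP to within 0.5 kcal/mol: on a next step of the class computed alike allow for that much. This step's own sum, 45.0 kcal/mol, misses its barrier at B3LYP-D3(BJ)/def2-SVP by 0.4 kcal/mol: within the allowance; without the median added the miss is 1.9 kcal/mol; this step is one of the 73 steps counted.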